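`COC(=O)c1ccc([C:3]#[N+:4][N-:8][CH:2]=[CH2:1])cc1`

The bonds to make and to change all run among C1, C2, C3, N4 and N8, so read them off the reaction as drawn: `COC(=O)c1ccc([C:3]#[N+:4][N-:8][CH:2]=[CH2:1])cc1>>COC(=O)c1ccc([C:3]2=[N:4][N:8]=[CH:2][CH2:1]2)cc1`. The step drawn here, read from left to right, is a 1,5-electrocyclisation of an N-vinyl nitrile imine.

Start with the reactant. What do you see? You see a benzene ring with two substituents in para position. One is the methyl ester group, and none of its bonds changes. The other is C3, bound directly to the ring and joined by a triple bond to N4. What charges are drawn? N4 carries a formal positive charge. N4 is joined by a single bond to N8, and N8 carries a formal negative charge. N8 is bound by a single bond to C2, which bears one hydrogen. C2 is joined by a double bond to C1, a terminal methylene carbon with two hydrogens. So you have an open chain of five atoms: C3, N4, N8, C2, C1.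

Which bond is the new one? C3-C1 forms, between the two ends of that chain. What happens to the bonds in between? C2-C1 drops to a single bond. N8-C2 rises to a double bond. C3-N4, a triple bond in the reactant, is a double bond in the product. How many bonds break as drawn? None.

What, then, is new in the product? It is a five-membered ring of three carbons and two nitrogens, C3, N4, N8, C2 and C1, and the formal charges are gone. C3 now bears the benzene ring, the double bond to N4 and the new bond to C1, and C1 is a ring methylene group.

Both barriers count from the reactant at its lowest located minimum, at B3LYP-D3(BJ)/def2-SVP, with geometries and harmonic frequencies of that level, as an ideal gas at 298.15 K and 1 atm; in this class one molecule passes through the saddle point. Added here are the changes in zero-point energy and thermal enthalpy and the entropy term, which is minus the temperature times the change in entropy. 18.4 kcal/mol in electronic energy, 19.2 kcal/mol in free energy: a correction of +0.8 kcal/mol. By itself the entropy term is +2.2 kcal/mol: on one molecule's way to the saddle point, translation and nearly all rotation stay as they were. 99 reactions counted for the class: a median correction of +0.7 kcal/mol, four in five between -0.1 kcal/mol and +1.2 kcal/mol; here it lies inside that range. A margin of 0.8 kcal/mol around the electronic barrier plus 0.7 kcal/mol took in at least four in five of these reactions: keep it for a further reaction. 18.4 kcal/mol plus 0.7 kcal/mol makes 19.1 kcal/mol; computed: 19.2 kcal/mol; the gap, 0.1 kcal/mol, lies inside the margin.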